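`C[Si-:1](C)[S@@H+:7]C1(c2c(F)c(F)c(F)c(F)c2F)CC1`

I start with the atoms. Si1 carries two methyl groups and a formal negative charge. S7, bonded to it, carries a formal positive charge, the hydrogen H7 and a ring carbon. That ring has three atoms, and the same ring carbon bears a pentafluorophenyl group. I write the step out: `C[Si-:1](C)[S@@H+:7]C1(c2c(F)c(F)c(F)c(F)c2F)CC1>>C[SiH:1](C)[S:7]C1(c2c(F)c(F)c(F)c(F)c2F)CC1`.

The step drawn here, read from left to right, is a shift of a hydrogen from sulfur to silicon in the Lewis adduct of a silylene with a single thiol molecule, the second half of the insertion into the S-H bond, computed in the gas phase.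

S7-H7 breaks and Si1-H7 forms. On the right, both formal charges are gone. Silicon keeps its two methyl groups, and sulfur keeps its ring carbon. How high is the saddle point between these two ends? Which number do I mean when I say "the barrier"? How far does it move with the kind of energy? How far does it move with the level?

I need a convention before any energy. What follows is electronic energy at ωB97M-V/def2-TZVP on geometries from B3LYP-D3(BJ)/def2-SVP in the gas phase, with each barrier counted from the reactant at its lowest located minimum, wherever nothing else is named.

I begin with the saddle point itself. The calculation places it at a 14.0 kcal/mol barrier at ωB97M-V/def2-TZVP//B3LYP-D3(BJ)/def2-SVP in the gas phase, in electronic energy, above the reactant at its lowest located minimum.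

Now I go through the kinds of energy, one at a time. Zero-point energy comes next, and the climb stands at an 11.7 kcal/mol barrier at ωB97M-V/def2-TZVP//B3LYP-D3(BJ)/def2-SVP in the gas phase, in electronic energy with zero-point energy, above the reactant at its lowest located minimum.

The enthalpy of activation is the difference in enthalpy between the saddle point and the reactant. For this step I get an 11.5 kcal/mol barrier at ωB97M-V/def2-TZVP//B3LYP-D3(BJ)/def2-SVP in the gas phase, in enthalpy, above the reactant at its lowest located minimum.

The free energy comes after that, with an 11.3 kcal/mol barrier at ωB97M-V/def2-TZVP//B3LYP-D3(BJ)/def2-SVP in the gas phase, in free energy (harmonic, 1 atm), above the reactant at its lowest located minimum. Treating the low modes separately gives an 11.5 kcal/mol barrier at ωB97M-V/def2-TZVP//B3LYP-D3(BJ)/def2-SVP in the gas phase, in free energy (low modes after Grimme, 1 atm), above the reactant at its lowest located minimum.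

Now I change the standard state. The harmonic treatment gives an 11.3 kcal/mol barrier at ωB97M-V/def2-TZVP//B3LYP-D3(BJ)/def2-SVP in the gas phase, in free energy (harmonic, 1 M), above the reactant at its lowest located minimum. The low-mode treatment gives an 11.5 kcal/mol barrier at ωB97M-V/def2-TZVP//B3LYP-D3(BJ)/def2-SVP in the gas phase, in free energy (low modes after Grimme, 1 M), above the reactant at its lowest located minimum.

Next I keep the geometries and change the level. The barrier in electronic energy above the reactant at its lowest located minimum in the gas phase, always with the saddle point and the minima on both sides as optimised at B3LYP-D3(BJ)/def2-SVP, comes to 10.1 kcal/mol at B3LYP-D3(BJ)/def2-SVP, 9.7 kcal/mol at B3LYP/6-31G(d), 12.8 kcal/mol at M06-2X/def2-TZVP, 12.3 kcal/mol at ωB97X-D/def2-SVP and 14.0 kcal/mol at ωB97M-V/def2-TZVP.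

I compare each level with the one that made the geometries. With B3LYP-D3(BJ)/def2-SVP as the reference, B3LYP/6-31G(d)//B3LYP-D3(BJ)/def2-SVP moves the barrier, counted from the reactant at its lowest located minimum, by no more than 0.4 kcal/mol, in electronic energy in the gas phase: the two values count as about the same. The second comparison runs the same way: with B3LYP-D3(BJ)/def2-SVP as the reference, M06-2X/def2-TZVP//B3LYP-D3(BJ)/def2-SVP gives a barrier, counted from the reactant at its lowest located minimum, that is 2.7 kcal/mol higher, in electronic energy in the gas phase. The third one reads alike: with B3LYP-D3(BJ)/def2-SVP as the reference, ωB97X-D/def2-SVP//B3LYP-D3(BJ)/def2-SVP gives a barrier, counted from the reactant at its lowest located minimum, that is 2.2 kcal/mol higher, in electronic energy in the gas phase.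

Where does the step lead? The product is `C[SiH](C)SC1(c2c(F)c(F)c(F)c(F)c2F)CC1`. The step shows a reaction energy of -53.7 kcal/mol at B3LYP-D3(BJ)/def2-SVP in the gas phase, in electronic energy, between the minima at the two ends of the path. The path ends with a reaction energy of -56.1 kcal/mol at ωB97M-V/def2-TZVP//B3LYP-D3(BJ)/def2-SVP in the gas phase, in electronic energy, between the minima at the two ends of the path.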